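`C/[C:4](=[CH:8]/[C:2](C(F)(F)F)=[O:3])[O:7][C:9](=O)c1ccc(C#N)cc1`

In the reactant, the ester oxygen O7 links two carbons. C4 carries a methyl group and is double-bonded to C8, which bears one hydrogen. C9 is the ester carbonyl carbon, and it carries a benzene ring with a cyano group in the para position. C8 is also bonded to C2, which carries a trifluoromethyl group and is double-bonded to the ketone oxygen O3. The step as drawn is `C/[C:4](=[CH:8]/[C:2](C(F)(F)F)=[O:3])[O:7][C:9](=O)c1ccc(C#N)cc1>>C[C:4](/[CH:8]=[C:2](/C(F)(F)F)[O:3][C:9](=O)c1ccc(C#N)cc1)=[O:7]`. Comparing the two sides, O3-C9 forms and O7-C9 breaks, so C9 changes its oxygen partner. C4-O7 rises to a double bond and O3-C2 drops to a single bond. C2-C8 rises to a double bond and C8-C4 drops to a single bond. The product thus holds the ketone at C4 and the ester oxygen at C2. The step drawn here, read from left to right, is a 1,5-shift of an acyl group between the two oxygens of an enol ester of a 1,3-dicarbonyl compound.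

The saddle point of this step and the minima on both sides were optimised at B3LYP-D3(BJ)/def2-SVP in gas phase, and each other level is a single point on those geometries. How high is the barrier for the passage of C9 from O7 to O3? How far does that number differ from one level to another? Barriers are counted from the reactant at its lowest located minimum; unless something else is named they are given in electronic energy, in the gas phase, at B3LYP-D3(BJ)/def2-SVP.

Three other levels stand beside the geometry's own. The first of them keeps the functional and exchanges the basis set. In electronic energy in the gas phase, the change from B3LYP-D3(BJ)/def2-SVP to B3LYP-D3(BJ)/6-31G(d)//B3LYP-D3(BJ)/def2-SVP moves the barrier, counted from the reactant at its lowest located minimum, by 0.5 kcal/mol, which counts as about the same. The second exchanges functional and basis set at once. In electronic energy in the gas phase, the change from B3LYP-D3(BJ)/def2-SVP to M06-2X/6-311+G(d,p)//B3LYP-D3(BJ)/def2-SVP raises the barrier, counted from the reactant at its lowest located minimum, by 4.1 kcal/mol. The third exchanges both as well. In electronic energy in the gas phase, the change from B3LYP-D3(BJ)/def2-SVP to PBE0-D3(BJ)/def2-TZVP//B3LYP-D3(BJ)/def2-SVP moves the barrier, counted from the reactant at its lowest located minimum, by 0.0 kcal/mol, which counts as about the same.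

The barriers themselves come in the same order of levels, beginning with the geometry's own. There the step has a barrier in electronic energy above the reactant at its lowest located minimum at B3LYP-D3(BJ)/def2-SVP in the gas phase that comes to 15.7 kcal/mol. The first single point yields a barrier in electronic energy above the reactant at its lowest located minimum at B3LYP-D3(BJ)/6-31G(d)//B3LYP-D3(BJ)/def2-SVP in the gas phase that comes to 15.2 kcal/mol. The second single point yields a barrier in electronic energy above the reactant at its lowest located minimum at M06-2X/6-311+G(d,p)//B3LYP-D3(BJ)/def2-SVP in the gas phase that comes to 19.8 kcal/mol. The third single point yields a barrier in electronic energy above the reactant at its lowest located minimum at PBE0-D3(BJ)/def2-TZVP//B3LYP-D3(BJ)/def2-SVP in the gas phase that comes to 15.7 kcal/mol.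

Reactant and product are built from the same atoms, and each holds one ketone and one ester group. How far apart in energy do the two sides lie? The geometry's own level gives a 0.3 kcal/mol reaction energy in electronic energy between the separate, relaxed molecules of the two sides at B3LYP-D3(BJ)/def2-SVP in the gas phase. The first single point gives a 0.3 kcal/mol reaction energy in electronic energy between the separate, relaxed molecules of the two sides at B3LYP-D3(BJ)/6-31G(d)//B3LYP-D3(BJ)/def2-SVP in the gas phase. The second single point gives a 0.0 kcal/mol reaction energy in electronic energy between the separate, relaxed molecules of the two sides at M06-2X/6-311+G(d,p)//B3LYP-D3(BJ)/def2-SVP in the gas phase. The third single point gives a 0.6 kcal/mol reaction energy in electronic energy between the separate, relaxed molecules of the two sides at PBE0-D3(BJ)/def2-TZVP//B3LYP-D3(BJ)/def2-SVP in the gas phase.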